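I start with what is drawn. The reactant is `C=N[N+:6]([C:5](=[CH2:4])[CH2-:2])=[CH2:3]`. N6 carries the positive charge. It holds three neighbours: a second nitrogen that bears a methylene imine end, the methylene carbon C3 through a double bond, and the carbon C5. C5 is joined to two terminal carbons. C4 is drawn as a methylene with a double bond to C5. C2 is drawn as a methylene with the negative charge. So plus and minus sit two bonds apart, with C5 between them.

Now the products. One is `C=N[N:6]=[CH2:3]`, the other is `[CH2:4]=[C:5]=[CH2:2]`. I compare atom by atom. N6 keeps C3 and keeps the other nitrogen. C5 keeps C4 and C2. Only one link is gone. N6-C5 breaks. C2-C5 rises to a double bond, and the formal charges vanish on both fragments. One molecule becomes two. No new bond forms between the fragments.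

That is the whole step. I commit to it: a single cleavage at the charged nitrogen.

Next I need energies, and I fix the convention once: what follows is electronic energy at B3LYP-D3(BJ)/def2-SVP in the gas phase wherever nothing else is named, with each barrier counted from the minimum at the reactant end of the path.

The saddle point and the two minima were optimised at B3LYP-D3(BJ)/def2-SVP. The other levels are single points on those geometries. What is open? How high is the barrier for this cleavage? How does the number move when the level changes? What does the dispersion term contribute?

I take the shifts before the barriers. I begin with the dispersion term, and the calculation gives this result: at B3LYP-D3(BJ)/def2-SVP, in electronic energy, the D3(BJ) dispersion term moves the barrier, counted from the minimum at the reactant end of the path, by 0.3 kcal/mol, which counts as about the same.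

Then I go on to the second named level. The calculation says that in electronic energy in the gas phase, the change from B3LYP-D3(BJ)/def2-SVP to M06-2X/def2-TZVP//B3LYP-D3(BJ)/def2-SVP moves the barrier, counted from the minimum at the reactant end of the path, by 0.6 kcal/mol, which counts as about the same.

Now the barriers themselves, level after level. According to the calculation, the barrier in electronic energy above the minimum at the reactant end of the path in the gas phase, always with the saddle point and the minima on both sides as optimised at B3LYP-D3(BJ)/def2-SVP, comes to 4.9 kcal/mol at B3LYP-D3(BJ)/def2-SVP, 4.6 kcal/mol at B3LYP/def2-SVP and 4.3 kcal/mol at M06-2X/def2-TZVP.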